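`C[Si](C)(C)[N:6]=[N+:1]=[N-:2].C/[CH:8]=[CH:5]/C=O`

Five atoms make up the ring in which everything happens here: N6, N1 and N2 of the azide, C5 and C8 of the alkene. The azide is `C[Si](C)(C)[N:6]=[N+:1]=[N-:2]`, with the trimethylsilyl group on N6 and the formal negative charge drawn on the terminal N2. Its partner is `C/[CH:8]=[CH:5]/C=O`, where C8 carries the methyl group and C5 carries the aldehyde group. The product `C[Si](C)(C)[N:6]1[N:1]=[N:2][C@H:5](C=O)[C@H:8]1C` has a five-membered ring with three nitrogens in a row.

Reading the two drawings side by side gives the list of changes. N6-C8 forms, and N2-C5 forms. C8-C5 drops to a single bond. N6-N1 drops to a single bond as well. The silyl group stays on N6 throughout, and the aldehyde and methyl groups are carried along on their carbons. In the calculation the enal is s-cis at the transition state.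

That leaves the things a drawing cannot tell me. How high is the climb? Where on the way does the top lie? Does the path have a stop along the way? And how far have the two new bonds come at a given point?

Some bookkeeping comes before any number. For the energies, the level is B3LYP-D3(BJ)/def2-SVP in the gas phase and the energies are given in electronic energy, unless something else is named; a barrier is counted from the complex of the two partners. For the bonds, the charges are IAO charges and the bond orders are of Wiberg's kind, in the IAO basis.

Now I walk the path from the reactant side and keep my eye on the two gaps, nitrogen to carbon, at either end of the azide. On the way up, at 27% of the stretch of the path in which the bonds change the electronic energy at B3LYP-D3(BJ)/def2-SVP in the gas phase is 17.8 kcal/mol above the complex of the two partners, with N6-C8 at 2.17 Å (bond order 0.22), N2-C5 at 2.43 Å (0.13).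

The next thing to ask is where the top is. The computed path answers that the transition state lies at 46% of the stretch of the path in which the bonds change. By a second yardstick, judged by how far the bond changes have come, the transition state is central. As for a stop on the way, the path runs in one stage.

What about each new bond taken by itself? On the silyl side, N6-C8 is half changed at 47% of the stretch of the path in which the bonds change. On the aldehyde side, N2-C5 is half changed at 60% of that stretch.

The height of the top is the number I care about as someone who wants to make the ring. The path's own level gives a barrier of 21.7 kcal/mol in electronic energy above the complex of the two partners at B3LYP-D3(BJ)/def2-SVP in the gas phase. Single points on the same geometries give a barrier of 24.2 kcal/mol in electronic energy above the complex of the two partners at ωB97M-V/def2-TZVP//B3LYP-D3(BJ)/def2-SVP in the gas phase.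

Beyond the top, the thing to look at is the closed ring: the same two contacts, now close to the lengths of ordinary bonds, and the energy measured against the starting complex. Close to the product end, at 97% of the stretch of the path in which the bonds change the electronic energy at B3LYP-D3(BJ)/def2-SVP in the gas phase is 2.4 kcal/mol below the complex of the two partners, with N6-C8 at 1.51 Å (bond order 0.93), N2-C5 at 1.66 Å (0.86).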